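`Cl/[CH:4]=[CH:6]/[CH:5]=[CH2:2].O=C1N(C2CC2)C(=O)[CH:9]=[CH:1]1`

What happens to the barrier of this ring closure when only the group on C4 of the diene is changed, and what else changes along with it?

Let us begin at that one position and go slowly. C4 is an end carbon of the diene, and six groups are tried on it: chloro in `C=C/C=C/Cl`, trifluoromethyl in `C=C/C=C/C(F)(F)F`, nitro in `C=C/C=C/[N+](=O)[O-]`, bromo in `C=C/C=C/Br`, methyl in `C=C/C=C/C` and fluoro in `C=C/C=C/F`. The partner is `O=C1[CH:1]=[CH:9]C(=O)N1C1CC1` every time, a five-membered ring with a cyclopropyl group on its nitrogen and a carbon-carbon double bond between C9 and C1.

Now take a pencil and write out one member, the chloro one: `Cl/[CH:4]=[CH:6]/[CH:5]=[CH2:2].O=C1N(C2CC2)C(=O)[CH:9]=[CH:1]1>>O=C1N(C2CC2)C(=O)[C@@H:9]2[C@H:4](Cl)[CH:6]=[CH:5][CH2:2][C@H:1]12`. Draw C4 beside C9 and C2 beside C1. Two bonds form, C2-C1 and C4-C9. C5-C6 rises to a double bond, while C2-C5, C6-C4 and C1-C9 each drop to a single bond. Walk around the reacting atoms in the transition state, C2, C5, C6, C4, C9 and C1, and you have counted a ring of six atoms, in all six members. In the product, a new six-membered ring is fused to the five-membered one.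

What differs sits directly on a reacting atom. The varied group is attached to C4, one end of the new bond C4-C9, whereas C2, the other end of the diene, carries two hydrogens. No bond to the varied group forms or breaks. Sort the six by the atom that joins the group to C4 and you get three sets. Chloro, bromo and fluoro attach a halogen atom. Trifluoromethyl and methyl attach a carbon, which bears three fluorine atoms in the one case and three hydrogens in the other. Nitro attaches a nitrogen with a formal positive charge, and one of its oxygen atoms has a formal negative charge.

That leaves four things open. How high is the barrier for each group? What is the reaction energy of each? What charge does C4 carry at the transition state? And how do the two new bonds compare there?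

Take the barriers to begin with. For all that comes, barriers are counted from the separated molecules; unless something else is named they are given in electronic energy, in the gas phase, at ωB97M-V/def2-TZVP//B3LYP-D3(BJ)/def2-SVP. In rising order of the barrier in electronic energy above the separated molecules at ωB97M-V/def2-TZVP//B3LYP-D3(BJ)/def2-SVP in the gas phase: the methyl member, 10.4 kcal/mol; the fluoro member, 12.5 kcal/mol, and the bromo member, 12.7 kcal/mol, and the chloro member, 12.7 kcal/mol, and the nitro member, 13.0 kcal/mol, and the trifluoromethyl member, 13.3 kcal/mol, about the same. Across the six groups the calculation finds a range of 2.9 kcal/mol between the lowest and the highest value of the barrier in electronic energy above the separated molecules at ωB97M-V/def2-TZVP//B3LYP-D3(BJ)/def2-SVP in the gas phase in the series.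

Now the reaction energies, one group at a time, in the order in which the groups were named. For the ring closure the calculation has a reaction energy of -49.3 kcal/mol in electronic energy between the separate, relaxed molecules of the two sides at ωB97M-V/def2-TZVP//B3LYP-D3(BJ)/def2-SVP in the gas phase for the chloro member. Beside it stands a reaction energy of -48.1 kcal/mol in electronic energy between the separate, relaxed molecules of the two sides at ωB97M-V/def2-TZVP//B3LYP-D3(BJ)/def2-SVP in the gas phase for the trifluoromethyl member. Then comes a reaction energy of -49.9 kcal/mol in electronic energy between the separate, relaxed molecules of the two sides at ωB97M-V/def2-TZVP//B3LYP-D3(BJ)/def2-SVP in the gas phase for the nitro member. Next is a reaction energy of -50.4 kcal/mol in electronic energy between the separate, relaxed molecules of the two sides at ωB97M-V/def2-TZVP//B3LYP-D3(BJ)/def2-SVP in the gas phase for the bromo member. Then we meet a reaction energy of -48.4 kcal/mol in electronic energy between the separate, relaxed molecules of the two sides at ωB97M-V/def2-TZVP//B3LYP-D3(BJ)/def2-SVP in the gas phase for the methyl member. The sixth entry is a reaction energy of -49.3 kcal/mol in electronic energy between the separate, relaxed molecules of the two sides at ωB97M-V/def2-TZVP//B3LYP-D3(BJ)/def2-SVP in the gas phase for the fluoro member.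

Let us return to the carbon that holds the varied group. A word on the quantities ahead: the charges are IAO charges and the bond orders are of Wiberg's kind, in the IAO basis, at B3LYP-D3(BJ)/def2-SVP. What charge sits on C4 at the transition state? In rising order of the charge on C4 at the transition state: the bromo member, -0.18 e, and the trifluoromethyl member, -0.17 e, about the same; the chloro member, -0.12 e; the nitro member, -0.08 e, and the methyl member, -0.07 e, about the same; the fluoro member, 0.19 e. C9 is the partner's atom in that new bond, and it deserves a look as well. The optimised structures have C9 with a charge of -0.20 e at the transition state of the chloro member, C9 with a charge of -0.18 e at the transition state of the trifluoromethyl member and C9 with a charge of -0.17 e at the transition state of the nitro member. For the remaining groups they have C9 with a charge of -0.20 e at the transition state of the bromo member, C9 with a charge of -0.20 e at the transition state of the methyl member and C9 with a charge of -0.21 e at the transition state of the fluoro member.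

How far along is the transition state as a whole? The transition state is early in all six members. Now measure the two new bonds against each other within each member, starting again with chloro. C2-C1 at the transition state of the chloro member, 2.18 Å, is shorter than C4-C9, 2.35 Å, and C2-C1 at the transition state of the trifluoromethyl member, 2.22 Å, is shorter than C4-C9, 2.32 Å. The nitro and bromo groups come next: C2-C1 at the transition state of the nitro member, 2.20 Å, is shorter than C4-C9, 2.34 Å, and C4-C9 at the transition state of the bromo member, 2.37 Å, is longer than C2-C1, 2.17 Å. C4-C9 at the transition state of the methyl member, 2.34 Å, is longer than C2-C1, 2.21 Å, and C2-C1 at the transition state of the fluoro member, 2.22 Å, is shorter than C4-C9, 2.32 Å. The calculation also reports on the progress of the two bonds: at the transition state of the trifluoromethyl member, C2-C1 and C4-C9 are about equally far along.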